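I begin with what is drawn. `c1cc2C=C(CCc2cc1)/[CH:2]=[CH:3]/C(=O)N1CCCCC1.[CH:5]1[CH:1]=[CH:9]C[CH:8]=1.c1(C(F)(F)F)cc(cc(NC(=S)Nc2cc(C(F)(F)F)cc(c2)C(F)(F)F)c1)C(F)(F)F>>[C@@H:2]1([C@H:9]2C[C@@H:8]([C@@H:3]1C(N1CCCCC1)=O)[CH:5]=[CH:1]2)C1=Cc2c(cccc2)CC1.N(c1cc(C(F)(F)F)cc(C(F)(F)F)c1)C(=S)Nc1cc(cc(c1)C(F)(F)F)C(F)(F)F`. The substrate has a double bond between C2 and C3. C3 bears the piperidine amide carbonyl. C2 bears a ring alkene fused to a benzene ring. The cyclopentadiene has its double bonds at C9-C1 and C5-C8, and a methylene links C8 and C9. The diaryl thiourea has two aryl rings, each with two trifluoromethyl groups, and it stands unchanged on both sides. In the product, C2-C9 and C3-C8 are new bonds. C3-C2, C9-C1 and C5-C8 drop to single bonds, and C1-C5 rises to a double bond.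

The reaction is a Diels-Alder reaction of an unsaturated carbonyl compound with a thiourea beside it.

Now the forecast. The forecaster had the structures, the changing bonds, the method and what was asked, but no number. The forecaster reasoned that the thiourea should take no covalent part. Its two nitrogen-hydrogen groups should grip the amide carbonyl oxygen and draw electron density away. The forecaster judged the amide a weak acceptor because the piperidine nitrogen would donate into the carbonyl. With a disubstituted alkene as well, this partner should be sluggish alone. The help from the thiourea should be weaker than that of a strong Lewis acid. The forecaster judged the barrier from that balance.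

The forecaster reasoned that the carbonyl would polarise the alkene and make C2 the electrophilic end. Charge from the diene should gather at C3, so C2-C9 should be the more advanced bond. The alkenyl group on C2 should moderate this by hindering C2 and by easing positive or radical character there. The weak amide should point the same way. The forecaster expected only moderate asynchrony between the two lengths.

I turn to the calculation. For the numbers, barriers are counted from the path's first minimum, in gas-phase electronic energy; at the reactant end the molecules lie together as a single complex. OrbMol v2 (a neural network potential) produced coordinates and energies. The potential was built to copy ωB97M-V with def2-TZVPD. Geometries and energies both carry a correction from a small network trained on related steps at the potential's target DFT level.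

I take the height next. The calculation gives the step a 22.3 kcal/mol barrier. The blind forecast of 18.0 kcal/mol for the barrier was 4.3 kcal/mol too low. The step also carries an energy of reaction of -20.5 kcal/mol, between the minima at either end, the products staying together as one complex. A single arrangement and conformer of the partners was followed, and a lower one is not ruled out.

Now the bonds. GFN2-xTB supplied the Wiberg bond orders. At the transition state I find a C3-C2 bond order of 1.38 at the saddle point. The diene carbons show a C9-C1 bond order of 1.42, a C1-C5 bond order of 1.42 and a C5-C8 bond order of 1.47.

I go to C2-C9. In the product I find C2-C9 measuring 1.56 Å in the path's last minimum. The saddle point has a C2-C9 bond order of 0.38 at the saddle, with C2-C9 measuring 2.09 Å in the transition structure. The guess of 2.12 Å for C2-C9 was 0.03 Å too long.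

That leaves C3-C8. The product shows C3-C8 at 1.57 Å at the product end. The saddle point has a C3-C8 bond order of 0.29 in the transition structure, with C3-C8 of length 2.28 Å in the transition structure. The forecast of 2.42 Å for C3-C8 ended up 0.14 Å too long. The drawing leaves out a hydrogen bond from a hydrogen on nitrogen of the diaryl thiourea to a carbonyl oxygen, present at all three points. The drawing leaves out a hydrogen bond from another hydrogen on nitrogen of the diaryl thiourea to a carbonyl oxygen of the substrate, present at the start and at the saddle point. The carbonyl group on the alkene lies under the diene (endo), and the other approach is not told here.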